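Notes to self on one step: `COC(=O)CC[C:1](CCC(=O)OC)=[O+:7][O-:5]>>COC(=O)CC[C:1]1(CCC(=O)OC)[O:7][O:5]1`.

The forecaster reasoned that no bond breaks outright here. The whole cost of the step should then come from twisting and bending the planar carbonyl-oxide unit, pyramidalizing C1 and disrupting the delocalized pi system over the three atoms.

As drawn, from left to right, this step is a closure of a carbonyl oxide to a dioxirane.

As drawn, C1-O5 closes and C1-O7 drops to a single bond, while O7 and O5 stay bonded to each other. The product holds a three-membered ring. The central carbon carries two identical chains, each made of two methylene groups and then an ester group.

The forecaster reasoned that those esters were too remote to conjugate with C1 or with the oxygens. It thought the centre would behave like a simple dialkyl-substituted carbonyl oxide. The two alkyl groups should donate a bit into the electron-poor carbon, and that should stabilize the open form and push the barrier a little above that of the unsubstituted parent. They should also resist the pyramidalization at C1. The forecaster expected the product to lie strongly downhill because a ring held by single bonds would replace a weak peroxidic open form. The forecaster concluded with one figure for the barrier.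

The forecaster reasoned next from a step that should release energy and should still demand heavy reorganization of the pi system. The transition state should then sit partway along the path and should count as central, with the forming bond C1-O5 still noticeably long.

Now the calculation. Energies are given in electronic energy at ωB97M-V/def2-TZVP//B3LYP-D3(BJ)/def2-SVP in the gas phase, unless something else is named, and a barrier is counted from the reactant at its lowest located minimum.

For the climb itself the calculation has a 19.5 kcal/mol barrier in electronic energy above the reactant at its lowest located minimum at ωB97M-V/def2-TZVP//B3LYP-D3(BJ)/def2-SVP in the gas phase. The blind forecast of 19.0 kcal/mol for the barrier in electronic energy above the reactant at its lowest located minimum at ωB97M-V/def2-TZVP//B3LYP-D3(BJ)/def2-SVP in the gas phase was 0.5 kcal/mol too low, which counts as a hit.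

The step as a whole comes out at a reaction energy of -23.2 kcal/mol in electronic energy between the separate, relaxed molecules of the two sides at ωB97M-V/def2-TZVP//B3LYP-D3(BJ)/def2-SVP in the gas phase.

On to the geometry. For the forming bond the optimised structures give a C1-O5 distance of 1.40 Å at the product end of the path and a C1-O5 distance of 2.03 Å at the transition state. The forecast of 1.90 Å for C1-O5 was 0.13 Å too short, which counts as a hit.

Next come the electrons. Charges are IAO charges and bond orders are Wiberg bond orders in the IAO basis, at B3LYP-D3(BJ)/def2-SVP.

The carbon C1 has 0.32 e on C1 at the reactant end of the path against 0.44 e on C1 at the transition state. The terminal oxygen O5 has -0.48 e on O5 at the reactant end of the path against -0.45 e on O5 at the transition state.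

How far have the bonds come? The computed values are a bond order of 0.34 for C1-O5 and a bond order of 1.33 for C1-O7. C1-O5 has covered 10% of the way to its product bond order. Along the path the bonds change in one stage. The blind forecast that the transition state would be central does not hold: the transition state is early.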